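`C/[CH:7]=[CH:8]\[CH2:6][O:3]/[CH:2]=[CH:1]/c1cccnc1`

The bonds of this rearrangement change within a ring of six reacting atoms at the saddle point, C1, C2, O3, C6, C8 and C7, and the calculation finds that ring as a chair. The starting material `C/[CH:7]=[CH:8]\[CH2:6][O:3]/[CH:2]=[CH:1]/c1cccnc1` is an allyl vinyl ether. O3 links the methylene carbon C6 to the vinylic carbon C2, C1 carries the pyridyl ring, and C7 carries a methyl group. The two ends of the chain are C1 and C7.

Reading from the drawn structures to the product `C[C@H:7]([CH:8]=[CH2:6])[C@@H:1](c1cccnc1)[CH:2]=[O:3]`, C1-C7 forms and O3-C6 breaks. C2-O3 rises to a double bond, giving the aldehyde, and C6-C8 rises to a double bond, giving the terminal vinyl group. C1-C2 drops to a single bond, and C8-C7 drops to a single bond. C1 and C7 become neighbouring stereocentres in the product.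

The saddle point and the minima on both sides were optimised at B3LYP-D3(BJ)/def2-SVP in the gas phase; every other level treated below is a single point on those structures. What remains open is a matter of numbers. How high is the barrier of this step, and by how much does the value differ once the energy is evaluated at another level? What does each level make of the reaction energy?

On conventions, what follows is electronic energy at B3LYP-D3(BJ)/def2-SVP in the gas phase wherever nothing else is named, with each barrier counted from the reactant at its lowest located minimum. The shifts come before the barriers. With the basis set exchanged, set against B3LYP-D3(BJ)/def2-SVP, B3LYP-D3(BJ)/def2-TZVP//B3LYP-D3(BJ)/def2-SVP lowers the barrier, counted from the reactant at its lowest located minimum, by 1.4 kcal/mol, both in electronic energy in the gas phase. Turning to the other small-basis level, set against B3LYP-D3(BJ)/def2-SVP, PBE0-D3(BJ)/def2-SVP//B3LYP-D3(BJ)/def2-SVP raises the barrier, counted from the reactant at its lowest located minimum, by 3.7 kcal/mol, both in electronic energy in the gas phase. For the third alternative, set against B3LYP-D3(BJ)/def2-SVP, M06-2X/6-311+G(d,p)//B3LYP-D3(BJ)/def2-SVP raises the barrier, counted from the reactant at its lowest located minimum, by 5.7 kcal/mol, both in electronic energy in the gas phase. Finally, set against B3LYP-D3(BJ)/def2-SVP, ωB97M-V/def2-TZVP//B3LYP-D3(BJ)/def2-SVP raises the barrier, counted from the reactant at its lowest located minimum, by 6.1 kcal/mol, both in electronic energy in the gas phase.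

The barriers themselves can then be set out. The geometry's own level yields a barrier of 25.1 kcal/mol in electronic energy above the reactant at its lowest located minimum at B3LYP-D3(BJ)/def2-SVP in the gas phase. The single point in the triple-zeta basis returns a barrier of 23.7 kcal/mol in electronic energy above the reactant at its lowest located minimum at B3LYP-D3(BJ)/def2-TZVP//B3LYP-D3(BJ)/def2-SVP in the gas phase. Next stands a barrier of 28.8 kcal/mol in electronic energy above the reactant at its lowest located minimum at PBE0-D3(BJ)/def2-SVP//B3LYP-D3(BJ)/def2-SVP in the gas phase. The calculation then gives a barrier of 30.8 kcal/mol in electronic energy above the reactant at its lowest located minimum at M06-2X/6-311+G(d,p)//B3LYP-D3(BJ)/def2-SVP in the gas phase. The series closes with a barrier of 31.2 kcal/mol in electronic energy above the reactant at its lowest located minimum at ωB97M-V/def2-TZVP//B3LYP-D3(BJ)/def2-SVP in the gas phase.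

The reaction energies are taken in the same sequence of levels. The optimisation level has a reaction energy in electronic energy between the separate, relaxed molecules of the two sides at B3LYP-D3(BJ)/def2-SVP in the gas phase that comes to -11.7 kcal/mol. Its triple-zeta single points give a reaction energy in electronic energy between the separate, relaxed molecules of the two sides at B3LYP-D3(BJ)/def2-TZVP//B3LYP-D3(BJ)/def2-SVP in the gas phase that comes to -11.6 kcal/mol. Then comes a reaction energy in electronic energy between the separate, relaxed molecules of the two sides at PBE0-D3(BJ)/def2-SVP//B3LYP-D3(BJ)/def2-SVP in the gas phase that comes to -12.5 kcal/mol. The fourth entry is a reaction energy in electronic energy between the separate, relaxed molecules of the two sides at M06-2X/6-311+G(d,p)//B3LYP-D3(BJ)/def2-SVP in the gas phase that comes to -14.0 kcal/mol. The fifth is a reaction energy in electronic energy between the separate, relaxed molecules of the two sides at ωB97M-V/def2-TZVP//B3LYP-D3(BJ)/def2-SVP in the gas phase that comes to -15.0 kcal/mol.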